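Which bonds change when this pyridine meets this dioxirane, and how far can I carry this step's numbers over to a further step of its class?

Take the groups at the reacting atoms first, as drawn in `CC(=O)Oc1cc[n:3]cc1.C[C:7]1(C(F)(F)F)[O:8][O:2]1>>CC(=O)Oc1cc[n+:3]([O-:8])cc1.C[C:7](C(F)(F)F)=[O:2]`. N3 stands in a six-membered ring between two ring carbons that each carry one hydrogen, and it bears no substituent and no formal charge. On the ring carbon opposite N3 sits an ester group: an oxygen joins that carbon to a carbonyl carbon, which carries a methyl group. In the other reactant, O8 and O2 are bonded to each other and each of them to C7, closing a three-membered ring. C7 also carries a methyl group and a trifluoromethyl group.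

As drawn, from left to right, this step is an oxidation of a pyridine at nitrogen to its N-oxide by a dioxirane.

Now read the product side, one molecule at a time. One product is the pyridine ring with an oxygen on its nitrogen, and that oxygen is O8, which passes from the three-membered ring to N3. The new N3-O8 bond forms. The drawing gives N3 a formal positive charge and O8 a formal negative charge. O8 had two bonds in the ring on the left and has one bond on the right, to N3: O8-O2 breaks, and O8-C7 breaks. The other product is a ketone, with C7 as its carbonyl carbon and O2 as its carbonyl oxygen. C7 is bonded to two oxygens on the left and to O2 alone on the right, and O2-C7 rises to a double bond.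

Electronic energies in the gas phase are used throughout; a reaction energy is the difference between the separate, relaxed molecules of the two sides; the two levels differ in how the energy is computed, not in the structures: the geometries are those of B3LYP-D3(BJ)/def2-SVP. For this step the calculation gives a reaction energy of -32.4 kcal/mol at B3LYP/def2-SVP and of -32.7 kcal/mol at B3LYP-D3(BJ)/def2-SVP, a shift of -0.3 kcal/mol. For this class (36 counted steps), the shift has its median at -0.7 kcal/mol; -1.3 kcal/mol to -0.3 kcal/mol holds eight of ten; this step is among those counted and lies at the upper end of that span. Given a further step of the class, take 0.7 kcal/mol off the value at B3LYP/def2-SVP, and the result estimates that step's reaction energy at B3LYP-D3(BJ)/def2-SVP, allowing 0.6 kcal/mol, as far as that span reaches from the median; that margin is on the change of level alone; 0.6 kcal/mol of margin on a median of 0.7 kcal/mol is more than half: what carries to a further step is the direction of the shift more than its size. For this step the rule yields -32.4 kcal/mol less 0.7 kcal/mol, that is -33.1 kcal/mol, against -32.7 kcal/mol at B3LYP-D3(BJ)/def2-SVP, a gap of 0.4 kcal/mol, inside the margin; if the 0.7 kcal/mol is left out, the gap comes to 0.3 kcal/mol, which is less: this step fares better without the rule.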